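A: Start with the drawn reactant `C[C:1]([CH2:2][O:4][CH:8]=[CH2:3])=[CH2:9]`. A methyl group sits on C1, C1 is double-bonded to C9 and singly bonded to C2, O4 links C2 to C8, and C8 is double-bonded to C3. The other member, `COC(=O)[C:1]([CH2:2][O:4][CH:8]=[CH2:3])=[CH2:9]`, carries a methoxycarbonyl group on C1, and nothing else differs.

B: What happens to that skeleton?

A: The reaction as drawn is `C[C:1]([CH2:2][O:4][CH:8]=[CH2:3])=[CH2:9]>>C[C:1](=[CH2:2])[CH2:9][CH2:3][CH:8]=[O:4]`. C3-C9 forms and O4-C2 breaks. C8-O4 and C2-C1 rise to double bonds, while C3-C8 and C1-C9 drop to single bonds. The reacting atoms form a ring of six atoms, a chair, at each transition state.

B: Does the varied group stand on an atom that gains or loses a bond?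

A: C1 keeps the group, C2 and C9 as its neighbours. The group stands next to C2, which loses a bond, and next to C9, which gains one.

B: What would one expect from these structures?

A: The forecaster reasoned that C3 would attack C9 as a nucleophile. It thought a methyl group on C1 would do nothing to polarize C9. It expected the ester on C1 to make C9 an electrophilic terminus that should suit C3. It reasoned that the ester would keep its conjugation from reactant to product. The forecaster concluded that the methoxycarbonyl member would have the lower barrier. The forecaster guessed a width for that gap too; it reasoned that C1 would be the position least involved in charge buildup.

B: And the calculation?

A: What follows is electronic energy at ωB97M-V/def2-TZVP on geometries from B3LYP-D3(BJ)/def2-SVP in the gas phase wherever nothing else is named, with each barrier counted from the reactant at its lowest located minimum. On the order of the two members, the blind forecast that the methoxycarbonyl member would have the lower barrier holds: the barrier in electronic energy above the reactant at its lowest located minimum at ωB97M-V/def2-TZVP//B3LYP-D3(BJ)/def2-SVP in the gas phase for the methoxycarbonyl member, 29.7 kcal/mol, is lower than that for the methyl member, 34.1 kcal/mol. The blind forecast of 2.0 kcal/mol for the gap by which the methoxycarbonyl member would lie below the other, both barriers taken in electronic energy above the reactant at its lowest located minimum at ωB97M-V/def2-TZVP//B3LYP-D3(BJ)/def2-SVP in the gas phase, came out 2.4 kcal/mol too small.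

B: Across the pair, then?

A: From the methyl member to the methoxycarbonyl member, the barrier in electronic energy above the reactant at its lowest located minimum at ωB97M-V/def2-TZVP//B3LYP-D3(BJ)/def2-SVP in the gas phase of the methoxycarbonyl member lies 4.4 kcal/mol below that of the methyl member.

B: The group on C1 has C2 and C9 as neighbours. What do O4-C2 and C3-C9 do at the transition state?

A: By bond order is meant the Wiberg bond order in the IAO basis, by charge the IAO charge, at B3LYP-D3(BJ)/def2-SVP. At the transition state of the methyl member, O4-C2 is further along than C3-C9.

B: How evenly do the bonds change in each member?

A: The calculation has the synchronicity at the transition state of the methoxycarbonyl member, 0.90, is larger than that at the transition state of the methyl member, 0.75. Beyond that, the transition state is central in both members, and the two members are about the same in the mean share of their change in bond order that the two forming and breaking bonds have made, the charge on C3 and the charge on O4, all at the transition state.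

B: What sits on the two neighbours of C1?

A: The charge on C2 at the transition state of the methyl member, -0.13 e, is more negative than that at the transition state of the methoxycarbonyl member, -0.10 e. At the other neighbour, the charge on C9 at the transition state of the methyl member, -0.23 e, is more negative than that at the transition state of the methoxycarbonyl member, -0.20 e.

B: Where does the step end?

A: In the relaxed products, the reaction energy in electronic energy between the separate, relaxed molecules of the two sides at ωB97M-V/def2-TZVP//B3LYP-D3(BJ)/def2-SVP in the gas phase for the methoxycarbonyl member, -18.2 kcal/mol, is lower than that for the methyl member, -17.0 kcal/mol.

B: And the barriers with the method that supplied the geometries?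

A: There, the barrier in electronic energy above the reactant at its lowest located minimum at B3LYP-D3(BJ)/def2-SVP in the gas phase for the methyl member, 29.2 kcal/mol, is higher than that for the methoxycarbonyl member, 26.1 kcal/mol.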